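Which bonds are new and which are gone in the step `O=C/[CH:9]=[CH:4]/[CH:1]=[CH:7]\[CH:10]=[C:8]=[O:6]>>O=C[C@@H:9]1[C:8](=[O:6])[CH:10]=[CH:7][CH:1]=[CH:4]1`? The step drawn here, read from left to right, is a six-electron ring closure of a dienylketene to a cyclohexa-2,4-dienone. On the left, C9 carries the formyl group and one hydrogen. C8, at the other end of the chain, is the central carbon of the ketene group, with O6 as its oxygen. That left side is one open chain of seven carbons, drawn trans across C4-C9 and cis across C7-C1. On the right stands one molecule as well, a six-membered carbon ring with a ketone group and a formyl group on it. The new bond is C8-C9, and no bond is gone outright. C10-C7 and C1-C4 each rise to a double bond. C8-C10, C7-C1 and C4-C9 each drop to a single bond. O6 is the ketone oxygen on C8 in the product. C9, which keeps the formyl group and its hydrogen, is a stereocentre there, and the ketone carbon C8 stands next to it in the ring. In this class one molecule becomes another; a reaction energy here is the product side's energy less the reactant side's, taken between the minima at the two ends of the path; geometries, harmonic frequencies and energies are all computed at B3LYP-D3(BJ)/def2-SVP in the gas phase; free energies are for ideal gases at 298.15 K, each species at 1 atm. This step's reaction energy: -23.4 kcal/mol in electronic energy, -20.5 kcal/mol in free energy; the correction is +2.9 kcal/mol. Of this correction +0.7 kcal/mol is zero-point energy and thermal enthalpy and +2.2 kcal/mol the entropy term. Whatever the class, over 550 computed steps in which one molecule becomes another, the largest with 23 non-hydrogen atoms, the corrections have their median at +0.7 kcal/mol; -1.8 kcal/mol to +3.6 kcal/mol holds four in five; a step of an unknown class can go by this: add 0.7 kcal/mol to its electronic reaction energy, give or take 2.9 kcal/mol. For the 67 steps counted in this class alone the correction has a median of +2.8 kcal/mol and spans +2.4 kcal/mol to +3.3 kcal/mol in four cases of five; this step's own correction lies inside that range. Knowing the class sharpens the estimate: add 2.8 kcal/mol to the electronic reaction energy of a further step to reach the one in free energy, margin 0.5 kcal/mol (how far that range reaches from its median); both margins are on the correction between the two kinds of energy, neither on the level's own error. For this step the coarser estimate is -22.7 kcal/mol, the computed value -20.5 kcal/mol: 2.2 kcal/mol away, inside the coarser rule's margin of 2.9 kcal/mol. The class's rule, worked likewise: -23.4 kcal/mol plus 2.8 kcal/mol gives -20.6 kcal/mol, 0.1 kcal/mol from the computed -20.5 kcal/mol, inside the class's margin of 0.5 kcal/mol; here the class's rule comes nearer.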